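`CC(C)/[CH:8]=[S+:3]/[O-:7].C/[CH:1]=[CH:6]/C=O>>CC(C)[C@@H:8]1[S:3][O:7][C@H:1](C)[C@H:6]1C=O`

`CC(C)/[CH:8]=[S+:3]/[O-:7].CS(=O)(=O)/[CH:6]=[CH:1]/C>>CC(C)[C@@H:8]1[S:3][O:7][C@H:1](C)[C@H:6]1S(C)(=O)=O`

Taken from left to right as drawn, the one reaction is a 1,3-dipolar cycloaddition of a sulfine (a thiocarbonyl oxide) to an alkene and so is the other.

The single change between the two reactions is the group on C6: a formyl group in the formyl member, a methylsulfonyl group in the methylsulfonyl member. The left-hand side of each member holds two separate molecules. One is the same sulfine in both, with an isopropyl group on C8, a double bond from C8 to S3, and O7 on S3; S3 carries a formal positive charge and O7 a formal negative one. The other is an alkene with a double bond C6-C1, a methyl group on C1, and on C6 the group just named. The right-hand side of each member is one molecule, a five-membered ring running through C8, S3, O7, C1 and C6 and back to C8. Two bonds form, C8-C6 and O7-C1, and these close the ring. C8-S3 drops to a single bond, and so does C6-C1. The formal charges on S3 and O7 are gone from the drawing. The changed group sits on an atom whose bonds change: on the left-hand side C6 is an alkene carbon, on the right-hand side a ring carbon bonded to C8 and C1.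

What is compared throughout is the electronic reaction energy in the gas phase; right-hand side less left-hand side, taken between the separate, relaxed molecules of the two sides: that is either member's reaction energy; a difference of 1.0 kcal/mol or less is too close to call; above that, the lower reaction energy is the more negative or less positive one; the four numbers rest on the structures optimised at B3LYP-D3(BJ)/def2-SVP.

At B3LYP/def2-SVP the formyl member shows a reaction energy of -31.5 kcal/mol, the methylsulfonyl member one of -37.8 kcal/mol; the methylsulfonyl member's reaction energy is the lower of the two, by 6.3 kcal/mol.

Taken at B3LYP-D3(BJ)/def2-SVP, the reaction energy is -40.7 kcal/mol in the formyl member's case and -50.8 kcal/mol in the methylsulfonyl member's, so that the methylsulfonyl member lies 10.1 kcal/mol lower.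

The difference, the methylsulfonyl member's reaction energy less the formyl member's, is what a formal exchange would cost or give: the methylsulfonyl member's reaction forwards together with the formyl member's backwards.

Between B3LYP/def2-SVP and B3LYP-D3(BJ)/def2-SVP the shifts in reaction energy are -9.2 kcal/mol for the formyl member, -13.0 kcal/mol for the methylsulfonyl member; that takes the difference from -6.3 kcal/mol to -10.1 kcal/mol: a change of 3.8 kcal/mol.

For 480 pairs from 376 reactions of the class, signs aside, the median is 9.4 kcal/mol for a reaction energy's shift and 0.5 kcal/mol for a difference's change, and 1.2 kcal/mol bounds the change in eight pairs out of ten; for the 372 pairs that can be ranked at B3LYP/def2-SVP, the ranking at B3LYP-D3(BJ)/def2-SVP is the same in 347, reversed in none and too close to call in 25; this pair was itself counted.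

In the case of one more pair from this class, take the difference at B3LYP-D3(BJ)/def2-SVP to be its value at B3LYP/def2-SVP: within 1.2 kcal/mol of that value eight times out of ten; of the 372 ranked pairs the ranking survives in 347; the 0.5 kcal/mol of a difference compares with 9.4 kcal/mol for a reaction energy on its own: at least double; agreement between the two settings is counted; the accuracy of either level is a separate matter.

Held against that rule, this pair's difference changes by 3.8 kcal/mol, outside the rule's 1.2 kcal/mol; the ranking is the same both times: the methylsulfonyl member lies lower at B3LYP/def2-SVP and at B3LYP-D3(BJ)/def2-SVP.

How often such an estimate holds was counted on some computed cases of the class; for further cases it may hold less often.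

Oxidised sulfur needs a larger basis than def2-SVP. With the geometries unchanged, a better level, ωB97M-V/def2-TZVP, gives reaction energies of -33.6 kcal/mol for the formyl member and -38.8 kcal/mol for the methylsulfonyl member.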